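`O=C1CCC[CH:5]=[C:1]1Cl.FC(F)(F)[C:3](=[O:2])[O:8][OH:9]>>O=C1CCC[C@@H:5]2[C@@:1]1(Cl)[O:9]2.FC(F)(F)[C:3]([OH:2])=[O:8]`

`O=C1CCC[CH:5]=[C:1]1F.FC(F)(F)[C:3](=[O:2])[O:8][OH:9]>>O=C1CCC[C@@H:5]2[C@@:1]1(F)[O:9]2.FC(F)(F)[C:3]([OH:2])=[O:8]`

The two reactions drawn here belong to one class: read from left to right, each is an epoxidation of an alkene by a peracid (the Prilezhaev reaction).

What stays the same in the chloro member and the fluoro member is the oxidant, trifluoroperacetic acid, and the frame of its partner. In the acid a trifluoromethyl group sits on C3, which also carries the carbonyl oxygen O2 and the chain O8-O9-H9. The partner is a cyclohexenone: a ring of six carbon atoms with a ketone group and the double bond C5-C1, whose atom C1 is bonded directly to the carbonyl carbon. C5 carries one hydrogen and is bonded to a methylene group of the ring. The bonds C5-O9 and C1-O9 form, so O9 passes from the acid to the alkene and closes a three-membered ring with C5 and C1. The O9-O8 bond breaks. The O9-H9 bond breaks as well, and H9 ends on O2 in the new H9-O2 bond. C5-C1 drops to a single bond, C3-O2 drops to a single bond, and O8-C3 rises to a double bond. The one group that differs is the halogen on C1: a chlorine atom in the chloro member, a fluorine atom in the fluoro member. It sits directly on a reacting atom, one that gains the C1-O9 bond, and it stays there in the product. Each reaction gives an epoxy ketone, with the ketone group untouched and the halogen on the epoxide carbon C1, and trifluoroacetic acid.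

The numbers compared are electronic energies at B3LYP-D3(BJ)/def2-SVP; the energies in both media rest on the geometries optimised in the gas phase; the zero of both barriers is the separated molecules; which barrier is the lower is said only for gaps over 1.0 kcal/mol. In the gas phase the calculation gives 8.1 kcal/mol for the chloro member and 7.9 kcal/mol for the fluoro member, a gap of 0.2 kcal/mol: too close to call. The barriers in a conductor-like polarizable continuum model of acetonitrile are 8.0 kcal/mol for the chloro member and 6.9 kcal/mol for the fluoro member; between the two lies a gap of 1.1 kcal/mol, the fluoro member being the lower. With the change of medium the chloro member's barrier moves by -0.1 kcal/mol and the fluoro member's by -1.0 kcal/mol; with its sign, as the fluoro member's barrier less the chloro member's, the gap reads -0.2 kcal/mol and then -1.1 kcal/mol: a move of 0.9 kcal/mol. Over 539 counted pairs, made of 397 reactions of this class, the sizes of the moves have these medians: 1.7 kcal/mol for a barrier, 0.5 kcal/mol for a gap; for eight of ten gaps the move is 1.3 kcal/mol or less; among the 380 pairs with a called gap in the gas phase the order is the same in the conductor-like model of acetonitrile for 320, the other way round for 3 and too close to call for 57; this pair is among those counted. With a further pair of the class in view, the gap in the conductor-like model of acetonitrile is usually found within 1.3 kcal/mol of the gap in the gas phase; a barrier by itself moves by 1.7 kcal/mol in the median, at least twice as far as a gap (0.5 kcal/mol); these numbers are on the change of medium alone, not on how true the continuum model is. The gap of this pair moves by 0.9 kcal/mol, which lies within the 1.3 kcal/mol of eight in ten; and an order that cannot be called in the gas phase is called in the conductor-like model of acetonitrile: the lower barrier is the fluoro member's.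

How often such an estimate holds was counted on some computed cases of the class; for further cases it may hold less often.

B3LYP-D3(BJ)/def2-SVP puts the gas-phase barriers too low. On the same geometries ωB97M-V/def2-TZVP gives gas-phase barriers of 21.0 kcal/mol for the chloro member and 20.1 kcal/mol for the fluoro member, though it may overshoot there.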